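A: Take the reactant end of the path, and read the whole step as drawn: `N#C[C@@H:9]1[C:8](=O)[CH:2]=[C:5]1C1OCCO1>>N#C/[CH:9]=[C:5](/C1OCCO1)[CH:2]=[C:8]=O`.
B: What do you see in the reactant?
A: A four-membered carbon ring with one carbonyl group and one ring double bond. C8 carries the carbonyl oxygen. C2 carries a hydrogen and is double-bonded to C5. C5 carries a dioxolane ring. C9 carries the cyano group and a hydrogen, and it is bonded to both C8 and C5.
B: And on the right-hand side of the arrow?
A: The four-membered ring is gone. An open chain runs from C9 through C5 and C2 to C8. C9 is double-bonded to C5, and C8 is double-bonded both to its oxygen and to C2. The cyano group is still on C9, and the dioxolane ring is still on C5.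
B: Which bonds must change, then?
A: C8-C9 breaks. C5-C9 rises to a double bond. C8-C2 rises to a double bond. C2-C5 drops to a single bond. That makes four bonds to follow, and the one connection lost is the one between C8 and C9.
B: What kind of step is this?
A: As drawn, from left to right, this step is an electrocyclic ring opening of a cyclobutenone to a vinylketene.
B: Then here is what is open. How high does the path climb, where along it does the transition state lie, and what does C8-C9 look like on the way?
A: Two conventions come with the answers. Unless something else is named, an energy here is an electronic energy at B3LYP-D3(BJ)/def2-SVP in the gas phase, and a barrier is counted from the minimum at the reactant end of the path. Also, by bond order is meant the Wiberg bond order in the IAO basis.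
B: Follow the bond that breaks. Where do C8 and C9 stand on the climb?
A: On the climb, 51% into the stretch of the path in which the bonds change, the electronic energy at B3LYP-D3(BJ)/def2-SVP in the gas phase stands at 20.8 kcal/mol above the minimum at the reactant end of the path; C8-C9 is 2.12 Å long (bond order 0.43).
B: At what point along the stretch is that bond half changed?
A: C8-C9 is half changed at 49% of the stretch of the path in which the bonds change.
B: Where is the top of the path?
A: The transition state comes at 57% of that stretch, and judged by how far the bond changes have come, the transition state is late.
B: How high is that top?
A: The transition state carries a 21.1 kcal/mol barrier in electronic energy above the minimum at the reactant end of the path at B3LYP-D3(BJ)/def2-SVP in the gas phase. Beside it stands a 24.4 kcal/mol barrier in electronic energy above the minimum at the reactant end of the path at ωB97M-V/def2-TZVP//B3LYP-D3(BJ)/def2-SVP in the gas phase.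
B: How many stages does the path have?
A: The path has a single stage.
B: Now look past the top. Where do C8 and C9 stand on the far side?
A: 77% into the stretch of the path in which the bonds change, the electronic energy at B3LYP-D3(BJ)/def2-SVP in the gas phase stands at 17.6 kcal/mol above the minimum at the reactant end of the path; C8-C9 is 2.35 Å long (bond order 0.20). At 77% of that stretch the path is not yet at its end: the energy there lies 29.5 kcal/mol above the minimum at the product end of the path. The step has a reaction energy in electronic energy between the minima at the two ends of the path at B3LYP-D3(BJ)/def2-SVP in the gas phase that comes to -11.9 kcal/mol.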